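Which bonds change, and between which labelled atoms, in `C[Si](C)(C)C[C@H:2]1[CH2:5][CH2:7][C:3]1=O>>C[Si](C)(C)C[CH:2]=[CH2:5].O=[C:3]=[CH2:7]`? As drawn, from left to right, this step is a [2+2] cycloreversion of a cyclobutanone to a ketene and an alkene. C7-C5 and C2-C3 are the two bonds that have to break. Nothing has to be joined that is not joined already: C7-C3 and C5-C2 are single bonds in the reactant. C7-C3 rises to a double bond in the ketene, and C5-C2 rises to a double bond in the alkene. The reactant is a four-membered ring running C2, C5, C7, C3 and back to C2, and the two breaking bonds are opposite edges of it. C3 is the carbonyl carbon, double-bonded to oxygen and carrying no hydrogen. C2 bears one hydrogen and a trimethylsilylmethyl group, a methylene carbon joined to a silicon with three methyl groups, and it is the one stereocentre of the reactant. C5 and C7 are both methylene carbons. In the ketene, C7 is the methylene end and C3 holds the oxygen. In the alkene, C5 is the methylene end and C2 holds the silicon-bearing group, and this product as drawn has no stereocentre. The level is B3LYP-D3(BJ)/def2-SVP throughout, and the kind of energy is electronic; every structure stays as optimised in the gas phase; a solvent model changes the energy alone; the zero of every barrier is the reactant at its lowest located minimum. This step has a barrier of 50.4 kcal/mol in a conductor-like polarizable continuum model of acetonitrile and one of 51.7 kcal/mol in the SMD (solvation model based on density) continuum model of acetonitrile, a shift of +1.3 kcal/mol with the change of model. In the class as counted, 53 steps, this change of model moves the barrier by +1.1 kcal/mol in the median; +0.8 kcal/mol to +1.4 kcal/mol covers eight of ten steps; this step belongs to those counted and lies within that span. With a further step of the class in view, the barrier in the SMD model of acetonitrile is estimated as the one in the conductor-like model of acetonitrile plus 1.1 kcal/mol; that estimate has a margin of 0.3 kcal/mol (so far does the span reach from its median); the margin tells how well the one model's barrier can stand in for the other's, nothing on either model's accuracy. For the step at hand, 50.4 kcal/mol plus 1.1 kcal/mol gives 51.5 kcal/mol; the barrier computed in the SMD model of acetonitrile is 51.7 kcal/mol, a distance of 0.2 kcal/mol, inside the margin; with nothing added the gap would be 1.3 kcal/mol.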